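`N1[C@@H]2[C@H]1[C@@H:8]1[O:5][C@H:3]21`

The bonds to be made and broken, C3-H8, C8-H8 and C3-C8, carry labels on their carbons in the reaction `N1[C@@H]2[C@H]1[C@@H:8]1[O:5][C@H:3]21>>N1[C@@H]2[C@H]1[C-:8]=[O+:5][CH2:3]2`. In this step a carbon-hydrogen bond forms, a carbon-carbon bond breaks, a carbon-hydrogen bond breaks and a carbon-oxygen single bond becomes a double bond; the steps of its class, steps that start from one molecule, taken from two public data sets and computed anew, all share this pattern of bonds between the same elements. The sorting looks at the changing bonds and at which of them share an atom, at nothing beyond in the molecule; the members hold up to 10 non-hydrogen atoms.

The reactant is one neutral tricyclic molecule of six non-hydrogen atoms: four carbons, one oxygen and one nitrogen. Its core is a four-membered carbon ring made of C3, C8 and two unlabelled carbons. O5 is bonded to both C3 and C8 and closes a three-membered ring on that edge. On the opposite edge, the nitrogen, which bears one hydrogen, bridges the two unlabelled carbons and closes a second three-membered ring. C8 bears H8, and C3 bears one hydrogen of its own; neither carries a substituent outside the ring system. In the step, C8-H8 breaks and C3-H8 forms. C3-C8 breaks as well, which opens the four-membered ring and the ring holding O5, and O5-C8 rises to a double bond. New in the product is a five-membered ring of C8, O5, C3 and the two unlabelled carbons. C3 is now a methylene carbon, C8 bears no hydrogen and a formal negative charge, and O5 bears a formal positive charge.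

In this class one molecule passes through the saddle point; level, geometries and harmonic frequencies: B3LYP-D3(BJ)/def2-SVP, gas phase; both barriers count from the minimum at the reactant end of the path. The zero-point energy is the vibrational energy left at absolute zero; the saddle point's share less the starting point's is added to the electronic barrier. With zero-point energy the barrier of this step reads 56.5 kcal/mol, in electronic energy 59.4 kcal/mol: they differ by the correction, -2.9 kcal/mol. Counted over 199 of the class's steps, the correction has a median of -4.3 kcal/mol; the middle four fifths reach from -5.3 kcal/mol to -3.2 kcal/mol; the step told here lies over that range. To estimate a further step of this class, take 4.3 kcal/mol off its electronic barrier and expect to be within 1.1 kcal/mol, as for at least four in five counted steps. 59.4 kcal/mol less 4.3 kcal/mol leaves 55.1 kcal/mol; computed: 56.5 kcal/mol; the gap, 1.4 kcal/mol, lies outside the margin.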